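`FC(F)(F)c1cccc(-c2cc[n:4][c:8]([N:5]=[N+:3]=[N-:1])c2)c1`

The bonds to be made or changed are N4-N1, C8-N5, N5-N3 and N3-N1, labelled in this reaction: `FC(F)(F)c1cccc(-c2cc[n:4][c:8]([N:5]=[N+:3]=[N-:1])c2)c1>>FC(F)(F)c1cccc(-c2cc[n:4]3[n:1][n:3][n:5][c:8]3c2)c1`. As drawn, from left to right, this step is an azide-tetrazole ring closure.

The starting material is a pyridine with two groups on its ring. N4 is the ring nitrogen, and C8 is the ring carbon next to it that carries the azide group. The azide is a chain of three nitrogens: N5 sits on C8, N3 is the middle atom with a formal plus charge, and N1 is the end atom with a formal minus charge. The other neighbour of C8 in the ring is a carbon with one hydrogen. Beyond that carbon, on the ring position opposite N4, stands a phenyl ring, and this phenyl ring carries a trifluoromethyl group meta to the link.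

The end of the chain bonds to the ring nitrogen: N4-N1 is the new bond. It is the one bond that forms, and no bond breaks. C8-N5, drawn single in the azide, gains double-bond character, and N5-N3, drawn double, loses some. N3-N1 is drawn double in the azide and stays a bond between the same two atoms in the product. The product has a five-membered ring of four nitrogens and one carbon, fused to the pyridine and free of formal charges. In it N4 bears N1 besides its two pyridine neighbours, and the aryl group stands where it stood.

Geometries from B3LYP-D3(BJ)/def2-SVP; on them electronic energies in the gas phase, barriers from the reactant at its lowest located minimum. This step's barrier is 21.4 kcal/mol at B3LYP/def2-SVP and 20.7 kcal/mol at B3LYP-D3(BJ)/def2-SVP: it moves by -0.7 kcal/mol. For that change the class's median is -0.6 kcal/mol over 355 steps computed alike; eight of ten lie between -1.0 kcal/mol and -0.5 kcal/mol; this step lies inside that span. Add the class's median to a barrier at B3LYP/def2-SVP: in eight of ten or more of these steps the sum lay within 0.4 kcal/mol of the barrier at B3LYP-D3(BJ)/def2-SVP; on a next step of the class allow for as much. On this step itself 21.4 kcal/mol with the median added gives 20.8 kcal/mol, 0.1 kcal/mol from the 20.7 kcal/mol at B3LYP-D3(BJ)/def2-SVP: within that allowance.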